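What could the forecaster see, and what was hidden from it? It had the drawn structures, the list of bonds that change, and the method; it had no energy, no length and no bond order. The reaction as drawn is `C[C:7](C)=[CH2:4].N=[C:5]=[O:6]>>[H]/N=[C:5]1/[O:6][C:7](C)(C)[CH2:4]1`. To fix the names, partner A is `[CH2:4]=[C:7](C)C`, which bears C4 and C7, and partner B is `N=[C:5]=[O:6]`, which bears C5 and O6. Anyone can read the rest off the drawing. C4 is the methylene end of the alkene, and C7 carries the two methyl groups. C5 is the middle carbon of the cumulated unit, with the nitrogen on one side and O6 on the other. The C4-C5 bond forms and the C7-O6 bond forms, and the product holds a ring of four atoms with the nitrogen left outside it, doubly bonded to C5.

How did the reasoning go from there? The forecaster reasoned that C5 would be the electrophilic site and that C4 would attack it. It expected positive charge to gather on C7 as that bond grew, and it thought the two methyl groups would support such a charge. The forecaster pictured the closure between C7 and O6 as trailing the carbon-carbon bond, so that its distance at the saddle point should still be long while the other should be moderately advanced. On the height of the climb, the forecaster argued that an unactivated alkene and a small ring would make the gas-phase reaction costly. On the look of the saddle point, the forecaster judged that one bond would be well developed and the other hardly started, and it concluded that the transition state should be called central.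

What has to be known before any of this can be weighed? The geometry of the saddle point comes before everything else. There the reacting atoms form a ring of four atoms, and the path runs in one stage. How close have C4 and C5 come? The optimised structure has C4-C5 at 1.77 Å at the transition state, against C4-C5 at 1.52 Å at the product end of the path. On this distance, the blind forecast of 2.10 Å for C4-C5 at the transition state was 0.33 Å too long. And the oxygen end? The same structure shows C7-O6 at 2.19 Å, and the ring, once made, has C7-O6 at 1.48 Å at the product end of the path. The blind forecast of 2.60 Å for C7-O6 at the transition state was 0.41 Å too long.

Distances alone do not say how much bonding there is, and a measure is needed. For that measure, bond orders are Wiberg bond orders in the IAO basis and charges are IAO charges, at B3LYP-D3(BJ)/def2-SVP. By this count, C4-C5 stands at 61% of its change in bond order at the transition state, and C7-O6 stands at 18% of its change in bond order. The two old double bonds can be asked the same question: the calculation finds a C7-C4 bond order of 1.22 and a C5-O6 bond order of 1.44. Has charge moved between the molecules? It has: partner A has given up 0.36 e of charge at the transition state. Where does it show on the atoms? The analysis has C7 with a charge of 0.05 e at the reactant end of the path and C7 with a charge of 0.28 e at the transition state; for the oxygen it has O6 with a charge of -0.35 e at the reactant end of the path and O6 with a charge of -0.54 e at the transition state.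

How far along, then, is the saddle point as a whole? Over both new bonds, the two forming bonds have made 40% of their change in bond order on average. As to its place on the path, the blind forecast that the transition state would be central does not hold: this is an early transition state.

The last question is how high the climb is, and an energy means nothing until its convention is fixed. Throughout, energies are given in electronic energy at ωB97M-V/def2-TZVP//B3LYP-D3(BJ)/def2-SVP in the gas phase, unless something else is named, and a barrier is counted from the complex of the two partners. What separates the two ends of the path? In the calculation it is a 3.0 kcal/mol reaction energy in electronic energy between the minima at the two ends of the path at ωB97M-V/def2-TZVP//B3LYP-D3(BJ)/def2-SVP in the gas phase. The climb itself comes out as a barrier of 49.6 kcal/mol in electronic energy above the complex of the two partners at ωB97M-V/def2-TZVP//B3LYP-D3(BJ)/def2-SVP in the gas phase. Set against that figure, the blind forecast of 34.0 kcal/mol for the barrier in electronic energy above the complex of the two partners at ωB97M-V/def2-TZVP//B3LYP-D3(BJ)/def2-SVP in the gas phase was 15.6 kcal/mol too low.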